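Notes to self on the cyano shift in `O=C1C[CH:1]([C:5]#[N:9])C1`. Start with what is drawn. C1 is a ring carbon of a four-membered ring, it carries one hydrogen, and it bears the cyano group through C5. The two ring neighbours of C1 are methylene groups, and both of them are joined to the carbonyl carbon on the opposite corner of the ring. N9 sits at the outer end of the cyano group, triply bonded to C5. In the product `O=C1C[CH:1]([N+:9]#[C-:5])C1` the same two-atom unit is attached the other way round: nitrogen on C1, with a formal positive charge on N9 and a formal negative charge on the now terminal C5. The ring and the ketone are drawn unchanged. Two bonds are in play: C1-C5 breaks and C1-N9 forms.

What would one say from the structures alone? The forecaster pictured the two-atom unit swinging sideways across C1 through a bridged triangular arrangement, and it reasoned that this should be a single pass over one saddle. The forecaster thought that the triple bond would stay intact throughout, so the climb should stay under the cost of simply cutting the old bond. The forecaster argued that the ketone should disfavour any positive character at C1, and it expected this to push the barrier up somewhat against a plain alkyl case. The forecaster reasoned that the product should sit above the reactant in energy, so the saddle should be displaced toward the product side. The forecaster also expected the old bond to give way ahead of the new one.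

Now along the path, from the nitrile end. Conventions once, so I can read this again in a year: what follows is electronic energy at B3LYP-D3(BJ)/def2-SVP in the gas phase wherever nothing else is named, with each barrier counted from the minimum at the reactant end of the path. Also, the bond orders are of Wiberg's kind, in the IAO basis and the charges are IAO charges.

The thing to look at near the start of the stretch is how close N9 already stands to C1 and what C5 is doing: at 4% of the stretch of the path in which the bonds change the electronic energy at B3LYP-D3(BJ)/def2-SVP in the gas phase is 43.6 kcal/mol above the minimum at the reactant end of the path, with C1-N9 at 2.21 Å (bond order 0.07), C1-C5 at 1.54 Å (0.96).

Next I want the top of the profile, again with both distances to C1 side by side. There, at 41% of that stretch the energy is 65.6 kcal/mol, with C1-N9 at 1.86 Å (bond order 0.44), C1-C5 at 1.78 Å (0.55).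

Where is the saddle on this stretch? The transition state lies at 41% of the stretch of the path in which the bonds change. On its position, the blind forecast that the transition state would be late does not hold: judged by how far the bond changes have come, the transition state is central.

For each of the two bonds there is a midpoint of its change worth writing down. C1-C5 is half changed at 41% of the stretch of the path in which the bonds change, and C1-N9 is half changed at 47% of that stretch. Now the sequence. The blind forecast that C1-C5 would change before C1-N9 along the path has the numbers leaning in its favour: the midpoints put C1-C5 ahead, though it does not lead by enough on every measure for a firm call.

How many stages does the path have? The forecast that the path would run in one stage holds: along the path the bonds change in one stage.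

Last, the height. The path's own level yields a barrier in electronic energy above the minimum at the reactant end of the path at B3LYP-D3(BJ)/def2-SVP in the gas phase that comes to 65.6 kcal/mol. A single-point check on the same geometries leaves a barrier in electronic energy above the minimum at the reactant end of the path at ωB97M-V/def2-TZVP//B3LYP-D3(BJ)/def2-SVP in the gas phase that comes to 60.0 kcal/mol. The blind forecast of 41.0 kcal/mol for the barrier in electronic energy above the minimum at the reactant end of the path at B3LYP-D3(BJ)/def2-SVP in the gas phase came out 24.6 kcal/mol too low.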